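Start with the groups on the reacting atoms in `CC(=O)[C:1]#[N+:8][N-:4]C.Fc1ccc([C:9]#[CH:7])cc1>>CC(=O)[c:1]1[n:8][n:4](C)[cH:7][c:9]1-c1ccc(F)cc1`: an acetyl group sits on C1, a methyl group on N4 and a para-fluorophenyl group on C9, and C7 carries a hydrogen. The step drawn here, read from left to right, is a 1,3-dipolar cycloaddition of a nitrile imine to an alkyne. The nitrile imine `C[N-:4][N+:8]#[C:1]C(C)=O` has a chain of three heavy atoms at its working end: C1, N8 and N4. C1 is joined to N8 by a triple bond, N8 carries the formal positive charge and bears no substituent, and N4, joined to N8 by a single bond, carries the formal negative charge. The alkyne `[CH:7]#[C:9]c1ccc(F)cc1` is terminal: in its triple bond C9-C7, C9 is the inner carbon, attached to the aryl ring, and C7 is the end carbon. Two bonds form, C1-C9 and N4-C7. That pairing of the ends puts the carbon with the acetyl group beside the carbon with the aryl group, and the nitrogen with the methyl group beside the carbon with the hydrogen. The product `CC(=O)[c:1]1[n:8][n:4](C)[cH:7][c:9]1-c1ccc(F)cc1` is a pyrazole, a five-membered ring built from C1, N8, N4, C7 and C9, and it is drawn with no formal charges. The triple bonds C1-N8 and C9-C7 of the two starting molecules are now bonds of that ring. Barriers from the separated molecules, in electronic energy, in the gas phase, on geometries optimised at B3LYP-D3(BJ)/def2-SVP. The barrier of this step: 5.8 kcal/mol at B3LYP-D3(BJ)/def2-SVP; 8.6 kcal/mol at B3LYP-D3(BJ)/def2-TZVP; the move, +2.8 kcal/mol. Over 112 steps of the class, computed alike, that change has a median of +2.5 kcal/mol; its middle eight tenths run from +2.0 kcal/mol to +3.6 kcal/mol: this step lies inside that span. What carries over to a next step computed alike is the barrier at B3LYP-D3(BJ)/def2-SVP plus the class's median, with an allowance of 1.1 kcal/mol, as an estimate of the barrier at B3LYP-D3(BJ)/def2-TZVP: eight of ten or more of the counted steps lay inside. With nothing added this step's barriers at B3LYP-D3(BJ)/def2-SVP and at B3LYP-D3(BJ)/def2-TZVP lie 2.8 kcal/mol apart; the class's median added gives a sum of 8.3 kcal/mol, 0.3 kcal/mol away: within the allowance. This step does not belong to the 112 steps counted.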